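`CC(=O)OC[CH2:3][C:6](=O)[N:7]=[N+:8]=[N-:4]>>CC(=O)OC[CH2:3][N:7]=[C:6]=O.[N:8]#[N:4]`

`O=[C:6]([N:7]=[N+:8]=[N-:4])[CH2:3]Br>>[N:4]#[N:8].O=[C:6]=[N:7][CH2:3]Br`

One class holds both reactions shown: taken from left to right as drawn, either one is a Curtius rearrangement.

One group separates the two structures: C3 carries the acetoxymethyl group in the acetoxymethyl member and a bromo group in the bromo member. The left-hand side of each reaction is a single molecule, an acyl azide. In it, C6 is a carbonyl carbon bonded to C3 and to N7, and N7 begins the three-nitrogen chain N7, N8, N4. The right-hand side of each reaction is two separate molecules, an isocyanate and dinitrogen. In the isocyanate, C3 carries N7, and N7 is joined to C6, which ends in the carbonyl oxygen. The dinitrogen molecule is N8 and N4. The bond changes are the same in both members. The C3-N7 bond is new on the right-hand side. The C3-C6 bond and the N7-N8 bond are gone. C6-N7 rises to a double bond, and N8-N4 rises to a triple bond. The changed group stands on C3 on both sides, and C3 is itself an atom whose bonds change.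

One definition serves both members: right-hand side less left-hand side, taken between the separate, relaxed molecules of the two sides; the four numbers rest on the structures optimised at B3LYP-D3(BJ)/def2-SVP, on which the harmonic frequencies are computed at the same level; the four reaction energies are computed at B3LYP-D3(BJ)/def2-SVP for the gas phase; which member has the lower, that is the more negative, reaction energy is said only for differences above 1.0 kcal/mol; free energy is meant at 298.15 K, with each molecule as an ideal gas at 1 atm; both reactions split one molecule into two; the entropy gained with the new free motion enters only the free energy, with a minus sign.

In electronic energy the reaction energy of the acetoxymethyl member is -44.5 kcal/mol and that of the bromo member -45.8 kcal/mol; the difference comes to 1.3 kcal/mol, and the lower value belongs to the bromo member.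

In free energy, -56.4 kcal/mol is computed as the reaction energy of the acetoxymethyl member, -58.4 kcal/mol as that of the bromo member: a difference of 2.0 kcal/mol, and the bromo member lies lower.

Subtracting the acetoxymethyl member's reaction energy from the bromo member's gives the energy of a formal exchange: the bromo member's reaction forwards, the acetoxymethyl member's backwards.

The acetoxymethyl member's reaction energy shifts by -11.9 kcal/mol between electronic energy and free energy; the bromo member's shifts by -12.6 kcal/mol; that takes the difference from -1.3 kcal/mol to -2.0 kcal/mol: a change of 0.7 kcal/mol.

For 297 counted pairs from 203 reactions of the class, a pair's difference changes by a median of 0.4 kcal/mol, against 12.7 kcal/mol for a reaction energy alone, both as sizes; in eight pairs out of ten the change is 0.8 kcal/mol or less; 148 pairs can be ranked in electronic energy, and in free energy the ranking is unchanged in 126, reversed in none and lost, as too close, in 22; this pair is one of the pairs counted for the class.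

Given a further pair from this class, the difference in electronic energy serves as the estimate in free energy, to within 0.8 kcal/mol eight times out of ten; the ranking is kept in 126 of 148 ranked pairs; single reaction energies are shifted at least twice as much, 12.7 kcal/mol against 0.4 kcal/mol in the median; the counts compare one setting with the other and give no verdict on the harmonic treatment.

For this pair the rule is off by 0.7 kcal/mol, a miss within the 0.8 kcal/mol that covers eight pairs in ten; the bromo member stays the lower member, in electronic energy and in free energy.

How often such an estimate holds was counted on some computed cases of the class; for further cases it may hold less often.

On the same geometries the more reliable ωB97M-V/def2-TZVP gives electronic reaction energies of -53.3 kcal/mol for the acetoxymethyl member and -53.9 kcal/mol for the bromo member.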